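`[RhH:4]<-1(<-[P](C)(C)C)(<-[C-]#[O+])(<-[C-:2]#[O+])<-[CH:1](=[CH2:5]1)CONC(=O)CN1C(=O)S/C(=C\CCCC)C1=O>>[Rh:4](<-[P](C)(C)C)([C@H:1](CONC(=O)CN1C(S/C(C1=O)=C\CCCC)=O)[CH3:5])(<-[C-:2]#[O+])<-[C-]#[O+]`

Put your finger on the far tail of this drawing, a straight alkyl chain. Follow it to its carbon-carbon double bond, which leaves the ring as an exocyclic alkene. That ring holds sulfur and nitrogen, and a carbonyl group stands on each side of the nitrogen. Now leave the ring through the nitrogen. You pass a methylene group, an amide carbonyl, the amide nitrogen, an oxygen attached to that nitrogen, and a second methylene group. That brings you to C1, which is double-bonded to the terminal carbon C5, and this pair sits side-on at the metal. A neural network potential named OrbMol v2 gave both energies and geometries. What else sits on the metal? At the start Rh4 holds trimethylphosphine and two carbon monoxide ligands. C2 is the carbon of one of those carbonyl ligands, and H4 is attached directly to Rh4.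

Which atoms move? The step is a hydride shift from rhodium to the end carbon of a bound alkene. In the drawing C5-H4 forms while Rh4-H4 and Rh4-C5 break. Look at the other end of the drawing and you find C5 as a methyl group, with C1 attached to Rh4 through a single bond, as an alkyl ligand.

The drawing leaves the shape open. Is the alkene lined up for the hydrogen from the outset? At the start the alkene lies across the line from Rh4 to H4, so its turn is part of the climb. What happens to the metal-hydrogen bond on the way up? At the start Rh4-H4 is 1.56 Å, at the transition state 1.62 Å. How far has the hydrogen gone toward C5? At the transition state C5-H4 is 1.60 Å, at the end 1.09 Å. Does the alkene still sit on the metal at the transition state? Rh4-C5 is 2.29 Å at the transition state, and Rh4-C1 comes to 2.20 Å in the transition structure. What shape does the moving hydrogen trace? At the transition state the angle C1-Rh4-H4 comes to 79°, and the angle Rh4-H4-C5 measures 90° at the transition state. Does the carbonyl ligand at C2 take part? At the start Rh4-C2 is 1.94 Å, at the saddle point 1.98 Å. And the old double bond? C1-C5 runs from 1.40 Å at the start to 1.41 Å at the saddle point and to 1.53 Å at the end.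

Now turn to the energies. OrbMol v2 approximates ωB97M-V/def2-TZVPD, and a small network taught at that level on like steps corrected its electronic energies. Here is how to read them. Barriers start from the starting form, as gas-phase electronic energy. The climb passes through a saddle point 15.5 kcal/mol above the start. The path was traced from a single initial conformer. The step ends 4.0 kcal/mol below its start.

Keep the limits of this walk in mind. Zero-point energy is missing from the electronic energies, and a hydrogen moves in this step. Forms with the ligands rearranged were not computed. Only this one step of the cycle was calculated.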